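Student: What happens when carbon monoxide meets this small amide, and what can I say about the barrier of the step?

Tutor: Start with the reacting atoms and the groups on them, as drawn in `[C-:2]#[O+:5].C[NH:9][C:7](=O)C=O>>C[NH:9][C:2](=[O:5])[C:7](=O)C=O`. A carbon-carbon bond forms, a carbon-nitrogen bond forms, a carbon-nitrogen bond breaks and a carbon-oxygen triple bond becomes a double bond: this step and the other members of its class, steps that start from two molecules, taken from a public data set and computed anew, share this pattern of bonds. Membership goes by the changing bonds and by which of them share an atom, not by what else the molecules bear; the largest member has 10 non-hydrogen atoms. Now take the two molecules in turn. Carbon monoxide brings two of the labelled atoms: C2, with a formal negative charge, is triply bonded to O5, which has a formal positive charge. The other molecule is an amide. Its nitrogen, N9, bears a methyl group and a hydrogen and is bonded to the carbonyl carbon C7. C7 has a doubly bonded oxygen of its own, and its third neighbour is a formyl group, which places the reacting carbon of the amide right beside an aldehyde carbon. The bonds C2-C7 and N9-C2 form, N9-C7 breaks, and C2-O5 drops to a double bond. At the saddle point three of the four labelled atoms form a ring, and the other labelled atom lies outside it. The product is an open chain: C2 now bears N9, C7 and a doubly bonded O5, and C7 is a ketone carbon standing between C2 and the formyl group. Counted from the separated molecules: electronic energies, gas phase, geometries from B3LYP-D3(BJ)/def2-SVP throughout. At B3LYP/def2-SVP this step's barrier is 62.8 kcal/mol, at B3LYP-D3(BJ)/def2-SVP 59.4 kcal/mol: a move by -3.4 kcal/mol. In its class, 68 steps computed alike, the same change comes to -3.4 kcal/mol in the median and to between -4.0 kcal/mol and -2.9 kcal/mol in eight of ten: this step lies inside that span. For a next step of this class computed alike, add the class's median to its barrier at B3LYP/def2-SVP and allow 0.6 kcal/mol either way for the barrier at B3LYP-D3(BJ)/def2-SVP: of the steps counted, eight of ten or more bear that out. Left as it stands, this step's 62.8 kcal/mol at B3LYP/def2-SVP lies 3.4 kcal/mol from its barrier at B3LYP-D3(BJ)/def2-SVP; the class's median added gives a sum of 59.4 kcal/mol, 0.0 kcal/mol away: within the allowance. This step is itself among the 68 steps counted.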